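The forecaster thought first of a single rearrangement step in which an imidate carbon would change its partner from oxygen to carbon. The structures themselves can be set side by side. The reactant is `[H]/N=[C:4](/C)[O:1][CH:9]1C[CH2:8]1`, in which O1 ties the imine carbon C4 to C9 of a three-membered carbon ring; C8 is a methylene member of that ring. The product is `[H]/N=[C:4](/C)[CH2:8]C[CH:9]=[O:1]`, an open chain with an aldehyde group at one terminus and the imine at the other. Between the two pictures C4-C8 forms, C9-C8 breaks and C4-O1 breaks, and O1-C9 rises to a double bond. The imine nitrogen, its hydrogen and the methyl group on C4 are drawn alike on both sides.

The forecaster reasoned that opening the small ring and making a carbonyl group should place the product well below the reactant. It reasoned further that the ring bond would have to attack C4 while C4 let go of O1, and that the cyclic arrangement would allow only poor overlap between them. The forecaster pictured a polar saddle point, and it thought that the nitrogen would steady positive character on C4. On these reasons the forecaster expected a high barrier. The forecaster argued that a product so much more stable should keep the transition state from being late, and it guessed a central one. The new carbon-carbon bond was expected to be still long there, and the ring bond was expected to be only partly stretched.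

What does the saddle point look like in the calculation? The reacting atoms C4, O1, C9 and C8 form a ring of four atoms. For geometry, the reference values are a C9-C8 distance of 1.48 Å in the reactant as the data set optimised it and a C4-O1 distance of 1.37 Å. The calculation gives 2.09 Å for C4-C8 and 1.74 Å for C9-C8 and 1.89 Å for C4-O1 at the transition state. The bond that is new in the product shows a C4-C8 distance of 1.52 Å in the product as the data set optimised it. The vibrational analysis of the saddle point gives a single imaginary frequency of 838i cm-1.

Distances say where the atoms stand; how the bonding is shared among them needs a second quantity, and a word on its definition: by bond order is meant the Wiberg bond order in the IAO basis, by charge the IAO charge, at B3LYP-D3(BJ)/def2-SVP on the data set's geometries. At the saddle point the calculation gives a C4-C8 bond order of 0.33 at the transition state, a C9-C8 bond order of 0.50 and a C4-O1 bond order of 0.31. The bond between oxygen and the former ring carbon shows an O1-C9 bond order of 1.22. Expressed as shares of each bond's own change, C4-O1 has made 70% of its change in bond order, and C9-C8 has made 49% of its change in bond order. For the new bond, C4-C8 has made 33% of its change in bond order. Between the bond to oxygen and the new bond, at the transition state, C4-O1 is further along than C4-C8. As an overall figure, on average the three forming and breaking bonds stand at 51% of their change in bond order at the transition state.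

The charges bear on the question of polarity. On oxygen the calculation gives a charge of -0.35 e on O1 in the reactant as the data set optimised it and a charge of -0.55 e on O1 at the transition state. On the carbon that becomes the aldehyde carbon it gives a charge of 0.07 e on C9 in the reactant as the data set optimised it and a charge of 0.22 e on C9 at the transition state. The imine carbon carries a charge of 0.35 e on C4 in the reactant as the data set optimised it and a charge of 0.36 e on C4 at the transition state.

The energies come next, and their convention must be fixed beforehand: unless something else is named, an energy here is an electronic energy at ωB97X-D3/def2-TZVP in the gas phase, and a barrier is counted from the reactant as the data set optimised it. The energies at ωB97X-D3/def2-TZVP are those of the data set of Grambow, Pattanaik and Green; the set checked that the motion of the imaginary mode fits the bonds that change and reports no path followed down from the saddle point; bond orders, charges and any energy named at B3LYP-D3(BJ)/def2-SVP are ours, on the data set's geometries. For the forward direction the calculation gives a barrier of 78.6 kcal/mol in electronic energy at ωB97X-D3/def2-TZVP in the gas phase (above the reactant as the data set optimised it). A second functional on the same geometries gives a barrier of 75.5 kcal/mol in electronic energy at B3LYP-D3(BJ)/def2-SVP//ωB97X-D3/def2-TZVP in the gas phase (above the reactant as the data set optimised it). The balance between the two sides is a reaction energy of -13.8 kcal/mol in electronic energy at ωB97X-D3/def2-TZVP in the gas phase (between the two sides as the data set optimised them). The way back has a reverse barrier of 92.4 kcal/mol in electronic energy at ωB97X-D3/def2-TZVP in the gas phase (above the product as the data set optimised it).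

The verdicts can now be taken item by item. On the height of the saddle point, the blind forecast of 42.0 kcal/mol for the barrier in electronic energy at ωB97X-D3/def2-TZVP in the gas phase (above the reactant as the data set optimised it) came out 36.6 kcal/mol too low. On the new carbon-carbon bond, the blind forecast of 2.20 Å for C4-C8 at the transition state came out 0.11 Å too long, which counts as a hit. On the ring bond, the forecast of 1.90 Å for C9-C8 came out 0.16 Å too long. On the position of the saddle point, the blind forecast that the transition state would be central holds: this is a central transition state.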